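Start with what is on the drawing, `[CH2:7]=[CH:5]/[CH:1]=[CH:8]/COC[C:9](=[CH2:2])Cl`. C9 carries the chlorine and is doubly bonded to the methylene end C2. From C9 a tether of carbon, oxygen and carbon runs to C8. C8 bears only that tether and a hydrogen, and it is doubly bonded to C1. C1 is joined to C5, and C5 is doubly bonded to the second methylene end, C7. The product `Cl[C@:9]12[CH2:2][CH2:7][CH:5]=[CH:1][C@@H:8]1COC2` is a bicycle: a six-membered carbocycle fused to a five-membered ring that holds the oxygen. To get there two bonds form, C7-C2 and C8-C9. C1-C5 rises to a double bond, while C7-C5, C1-C8 and C2-C9 each drop to a single bond. The path followed in the calculation has a trans transition state.

From the structures one would expect an intramolecular Diels-Alder reaction, with the four-carbon chain as the diene and C9 and C2 as the dienophile. The forecaster reasoned that a lone chlorine would activate the dienophile only weakly. It thought that the diene would bring no help either, for want of a donor. The forecaster argued that the trans path should add cost with so short a tether. It expected a barrier of the order seen for unactivated cycloadditions, raised further by that cost. The forecaster reasoned that the chlorine would stabilize radical or cationic character at C9. It expected C8-C9 to trail for that reason, with C7-C2 forming first between the two unsubstituted ends. The forecaster pictured a single saddle with both bonds partly formed. It expected a geometry roughly midway between reactant and product, so a central transition state reached in one stage.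

Two conventions come before the numbers. Barriers are counted from the minimum at the reactant end of the path; unless something else is named they are given in electronic energy, in the gas phase, at B3LYP-D3(BJ)/def2-SVP, and bond orders are Wiberg bond orders in the IAO basis and charges are IAO charges.

The first place to look is the pair of new bonds at the top of the climb. The transition state comes at 46% of the stretch of the path in which the bonds change. At that top, 46% into the stretch of the path in which the bonds change, the electronic energy at B3LYP-D3(BJ)/def2-SVP in the gas phase stands at 18.2 kcal/mol above the minimum at the reactant end of the path; C7-C2 is 2.25 Å long (bond order 0.38), C8-C9 is 2.25 Å long (0.30). That point gives the step an 18.2 kcal/mol barrier in electronic energy above the minimum at the reactant end of the path at B3LYP-D3(BJ)/def2-SVP in the gas phase. Right beside it stands a 22.4 kcal/mol barrier in electronic energy above the minimum at the reactant end of the path at ωB97M-V/def2-TZVP//B3LYP-D3(BJ)/def2-SVP in the gas phase. Turning to the height of the climb, the blind forecast of 29.0 kcal/mol for the barrier in electronic energy above the minimum at the reactant end of the path at B3LYP-D3(BJ)/def2-SVP in the gas phase came out 10.8 kcal/mol too high. The blind forecast that the transition state would be central does not hold: judged by how far the bond changes have come, the transition state is early.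

The two new bonds can also be read one against the other over the stretch. Here C7-C2 is half changed at 53% of the stretch of the path in which the bonds change, and C8-C9 is half changed at 58% of that stretch. The blind forecast that C7-C2 would change before C8-C9 along the path stays open: the calculation does not settle it.

The last look goes to the same two bonds close to the product end, where the new rings are nearly in place. There, 96% into the stretch of the path in which the bonds change, the electronic energy at B3LYP-D3(BJ)/def2-SVP in the gas phase stands at 22.5 kcal/mol below the minimum at the reactant end of the path; C7-C2 is 1.67 Å long (bond order 0.95), C8-C9 is 1.69 Å long (0.88). Over the whole path, the blind forecast that the path would run in one stage holds: the path has a single stage.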